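`O=[N+]([O-])/[CH:5]=[CH:9]/[CH:2]=[CH2:7].C1CC1[CH:8]=[O:4]>>O=[N+]([O-])[C@H:5]1[CH:9]=[CH:2][CH2:7][C@@H:8](C2CC2)[O:4]1`

`[CH2:7]=[CH:2][CH:9]=[CH2:5].C1CC1[CH:8]=[O:4]>>C1CC1[C@@H:8]1[CH2:7][CH:2]=[CH:9][CH2:5][O:4]1`

As drawn, from left to right, either reaction is a hetero-Diels-Alder reaction of a diene with a heterodienophile.

What stays the same in both: the heterodienophile is cyclopropanecarbaldehyde, with carbonyl carbon C8 doubly bonded to O4 and carrying a cyclopropyl ring and one hydrogen. The diene skeleton is shared too, a chain of four carbons running C7, C2, C9, C5, with double bonds C7-C2 and C9-C5 joined by the single bond C2-C9. C7 is a methylene end in each. Two bonds form, the same two in both reactions: C7-C8 joins that methylene end to the carbonyl carbon, and C5-O4 joins the other diene end to the carbonyl oxygen. No bond breaks as drawn. C8-O4 drops to a single bond, C7-C2 drops to a single bond, C9-C5 drops to a single bond, and C2-C9 rises to a double bond.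

The one group that changes sits on C5, directly on an atom of a new bond. In the nitro member the diene is a nitrobutadiene, with the nitro group attached to C5 through its nitrogen. In the hydrogen member the diene is plain butadiene, with a hydrogen in that position, which makes C5 a methylene end as well. Each product is a ring of six atoms, O4, C5, C9, C2, C7, C8, with cyclopropyl on C8. The nitro member's product has the nitro group on C5, the ring carbon bonded to O4; the hydrogen member's product has a ring methylene there.

A gap is called only where it is larger than 1.0 kcal/mol; the level B3LYP-D3(BJ)/def2-SVP and the gas phase apply to every barrier here; one set of geometries, from B3LYP-D3(BJ)/def2-SVP, serves both kinds of energy, and the harmonic frequencies come from there too; the two barriers have the same kind of zero: the separated molecules; the free energies are for 298.15 K, each molecule taken as an ideal gas at 1 atm; from two separated molecules a barrier in free energy also counts the free motion that is lost when the two move as one at the saddle point, which the electronic energy leaves out.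

In electronic energy the calculation gives 26.6 kcal/mol for the nitro member and 24.4 kcal/mol for the hydrogen member; the gap is 2.2 kcal/mol, and the lower barrier is the hydrogen member's.

In free energy one finds a barrier of 41.6 kcal/mol for the nitro member and of 39.0 kcal/mol for the hydrogen member: the hydrogen member has the lower barrier, by 2.6 kcal/mol.

From electronic energy to free energy the nitro member's barrier moves by +15.0 kcal/mol and the hydrogen member's by +14.6 kcal/mol; with its sign, as the hydrogen member's barrier less the nitro member's, the gap reads -2.2 kcal/mol and then -2.6 kcal/mol: a move of 0.4 kcal/mol.

For the 509 pairs counted in this class, which 516 reactions make up, by size, the median move is 15.2 kcal/mol for a barrier and 0.4 kcal/mol for a gap, and eight gaps of ten move by 0.7 kcal/mol or less; of the 357 pairs whose gap is called in electronic energy, the order in free energy is the same in 325, the reverse in none and too close to call in 32; the count takes in this pair too.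

Turning to a further pair of the class, the gap in free energy is estimated as the gap in electronic energy, plus or minus 0.7 kcal/mol in eight cases of ten; the barriers themselves move at least twice as far: 15.2 kcal/mol in the median against 0.4 kcal/mol; how true the harmonic treatment is lies outside these numbers.

This pair's own move of the gap, 0.4 kcal/mol, lies within the 0.7 kcal/mol that covers eight cases of ten; the pair's order holds: the hydrogen member has the lower barrier in electronic energy and in free energy.

How often such an estimate holds was counted on some computed cases of the class; for further cases it may hold less often.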